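`C/[N:2]=[C:3](C)/[CH:6]=[C:4](/c1cccc(C#N)c1)[CH3:9]`

Before any energy, what stands at the reacting atoms? N2 bears a methyl group and is double-bonded to C3, which bears a second methyl group. C6 carries one hydrogen and links C3 to C4, and C4 bears the methyl carbon C9 and an aryl ring with a cyano group in the meta position. The reaction as drawn is `C/[N:2]=[C:3](C)/[CH:6]=[C:4](/c1cccc(C#N)c1)[CH3:9]>>C[NH:2]/[C:3](C)=[CH:6]\[C:4](c1cccc(C#N)c1)=[CH2:9]`.

As drawn, from left to right, this step is a [1,5] sigmatropic shift of hydrogen from a methyl group, cis to the imine carbon and facing the lone pair of nitrogen, to the nitrogen of a 1-azadiene, giving a dienamine.

Which bonds have to change? H9-N2 forms and H9-C9 breaks. C9-C4 rises to a double bond, as does C6-C3, while C4-C6 drops to a single bond and C3-N2 drops to a single bond.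

What could be foreseen from these structures alone? The forecaster reasoned that nitrogen at the receiving end would ease the shift. It reasoned that the forming H9-N2 bond should be strong and that nitrogen should take up a proton-like hydrogen well. The aryl ring on C4 was thought to help at the carbon end, and the remote cyano group should change little. For the balance of the step, the forecaster argued that turning an imine into an enamine would cost energy, and that trading an internal alkene for a terminal methylene would cost a little more. It expected the nitrogen lone pair and the conjugated aryl group to offset part of that cost. The forecaster concluded that the step should end above its start.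

A number means nothing until its terms are fixed: the level is ωB97M-V/def2-TZVP//B3LYP-D3(BJ)/def2-SVP in the gas phase, the energies are given in electronic energy and a barrier is counted from the reactant at its lowest located minimum, unless something else is named.

So how high is the saddle point? The calculation gives a barrier of 25.7 kcal/mol above the reactant at its lowest located minimum, in electronic energy at ωB97M-V/def2-TZVP//B3LYP-D3(BJ)/def2-SVP in the gas phase. The blind forecast of 33.0 kcal/mol for the barrier in electronic energy above the reactant at its lowest located minimum at ωB97M-V/def2-TZVP//B3LYP-D3(BJ)/def2-SVP in the gas phase proved 7.3 kcal/mol too high.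

But is a bare electronic energy the barrier one wants? The next kind of energy brings a barrier of 23.2 kcal/mol above the reactant at its lowest located minimum, in electronic energy with zero-point energy at ωB97M-V/def2-TZVP//B3LYP-D3(BJ)/def2-SVP in the gas phase.

The enthalpy of activation is the difference in enthalpy between the saddle point and the reactant, the heat taken up in reaching the saddle point at constant pressure. Here the calculation has a barrier of 22.5 kcal/mol above the reactant at its lowest located minimum, in enthalpy at ωB97M-V/def2-TZVP//B3LYP-D3(BJ)/def2-SVP in the gas phase.

What of free energy? The harmonic treatment yields a barrier of 24.9 kcal/mol above the reactant at its lowest located minimum, in free energy (harmonic, 1 atm) at ωB97M-V/def2-TZVP//B3LYP-D3(BJ)/def2-SVP in the gas phase. Does the handling of the low modes matter? Grimme's treatment yields a barrier of 24.3 kcal/mol above the reactant at its lowest located minimum, in free energy (low modes after Grimme, 1 atm) at ωB97M-V/def2-TZVP//B3LYP-D3(BJ)/def2-SVP in the gas phase. The standard state remains to be asked about, and there the harmonic treatment stands at a barrier of 24.9 kcal/mol above the reactant at its lowest located minimum, in free energy (harmonic, 1 M) at ωB97M-V/def2-TZVP//B3LYP-D3(BJ)/def2-SVP in the gas phase, and Grimme's at a barrier of 24.3 kcal/mol above the reactant at its lowest located minimum, in free energy (low modes after Grimme, 1 M) at ωB97M-V/def2-TZVP//B3LYP-D3(BJ)/def2-SVP in the gas phase.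

From where is the count made? The end of the path itself offers a starting point of its own, which carries a barrier of 25.7 kcal/mol above the minimum at the reactant end of the path, in electronic energy at ωB97M-V/def2-TZVP//B3LYP-D3(BJ)/def2-SVP in the gas phase.

Where does the step lead? The path closes with a reaction energy that comes to 0.7 kcal/mol between the minima at the two ends of the path, in electronic energy at ωB97M-V/def2-TZVP//B3LYP-D3(BJ)/def2-SVP in the gas phase. The same two minima carry a reaction energy that comes to -0.1 kcal/mol between the minima at the two ends of the path, in electronic energy at B3LYP-D3(BJ)/def2-SVP in the gas phase. A further count brings a reaction energy that comes to 0.9 kcal/mol between the reactant and the product, each at its lowest located minimum, in electronic energy at ωB97M-V/def2-TZVP//B3LYP-D3(BJ)/def2-SVP in the gas phase. On the balance of the step, the blind forecast of 5.0 kcal/mol for the reaction energy in electronic energy between the reactant and the product, each at its lowest located minimum at ωB97M-V/def2-TZVP//B3LYP-D3(BJ)/def2-SVP in the gas phase proved 4.1 kcal/mol too high.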